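How far along its path does the saddle point of this step lie, and does the step go with its class?

Let us begin at the reactant end of the path, where no bond has started to change, and look at what is drawn: `C[CH:3]=[N+:4]=[N-:7].C[C:1]1=[C:6](C)C(=O)OC1=O>>C[C@@H:3]1[N:4]=[N:7][C@:6]2(C)C(=O)OC(=O)[C@:1]12C`. As drawn, from left to right, this step is a 1,3-dipolar cycloaddition of a diazo compound to an alkene.

Take the diazo compound on its own: `C[CH:3]=[N+:4]=[N-:7]`. Its chain runs C3, N4, N7. C3 is the carbon end of that chain: it carries one methyl group and one hydrogen, and it is doubly bonded to N4. N4 bears the formal positive charge, and N7, the terminal nitrogen, bears the formal negative charge.

Now the alkene: `C[C:1]1=[C:6](C)C(=O)OC1=O`. Its double bond is C1-C6, and that bond belongs to a cyclic anhydride, whose ring runs through C1, C6, two carbonyl carbons and one oxygen. Each of the two alkene carbons carries a methyl group and is joined to one of the carbonyl carbons. Neither of them bears a hydrogen.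

Next, read the labels across the arrow. Two bonds form: C3-C1 joins the carbon end of the diazo compound to one alkene carbon, and N7-C6 joins the terminal nitrogen to the other. C3-N4 drops to a single bond, and C1-C6 drops to a single bond. N4-N7 is drawn double on both sides of the arrow, and the product carries no formal charges.

The atoms C3, N4, N7, C6 and C1 make up the new ring of the product, and that ring shares C1-C6 with the anhydride ring. In the product, C3 still has its methyl group and its hydrogen, while C1 and C6 each still have a methyl group and a carbonyl neighbour.

Between the two ends of the path lies the saddle point, where the reacting atoms form a ring of five atoms. How far have C3-C1 and N7-C6 come at that point, and where does that stand among steps of the same class?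

At B3LYP-D3(BJ)/def2-SVP in the gas phase: electronic energies, counted from the complex of the two partners; a bond's progress is the share made of its change in Wiberg bond order between the path's two ends. 14.3 kcal/mol up to the saddle point, -16.8 kcal/mol from end to end of the path. The saddle point has C3-C1 at 2.19 Å (bond order 0.37) and N7-C6 at 2.26 Å (bond order 0.29). 35%: so far, on the mean, the two forming bonds have come at the saddle point; over 657 steps of the class, computed alike, the median is 34%, and the middle eight tenths run from 27% to 39%: this step lies inside that span. Halved at the median of their reaction energies, -23.3 kcal/mol, these steps show a median of 32% at the saddle points of the more downhill half and of 37% in the other half: in this class the bonds have come less far at the saddle points of the more downhill steps; this step is of the less downhill half. Three classes, computed alike and ordered by their median reaction energies, each with that median and, behind it, the median of how far the bonds have come at its saddle points: a diimide reduction of an alkyne, 67 steps: -89.5 kcal/mol, 15%; this step's class, 657 steps: -23.3 kcal/mol, 34%; a 1,5-electrocyclisation of a vinyldiazo compound to a 3H-pyrazole, 58 steps: -2.4 kcal/mol, 41%. Within 7 points of the median of this step's class: there lie eight of ten or more of its steps, and so much a next step of the class has to allow for; less far the more downhill that next step is. For steps of this kind the more reliable ωB97M-V/def2-TZVP puts the reaction energy about 8 kcal/mol lower than B3LYP-D3(BJ)/def2-SVP does, which would make it about -25 kcal/mol for this step. At ωB97M-V/def2-TZVP the median reaction energy for this step's class would be about -31 kcal/mol in place of -23.3 kcal/mol. At ωB97M-V/def2-TZVP the median reaction energy for the 1,5-electrocyclisation of a vinyldiazo compound to a 3H-pyrazole would be about -9 kcal/mol in place of -2.4 kcal/mol.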